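`NS(=O)(=O)c1ccc(-c2nn(-c3ccc(Cl)cc3)[c:1]([C:8](=[O:3])[N:7]([CH:4]3C[CH2:2]3)[CH3:6])[cH:5]2)cc1`

I start at C8-N7, the bond that turns. Here is the whole molecule: `NS(=O)(=O)c1ccc(-c2nn(-c3ccc(Cl)cc3)[c:1]([C:8](=[O:3])[N:7]([CH:4]3C[CH2:2]3)[CH3:6])[cH:5]2)cc1`. No bond forms or breaks: this is a turn around the bond from carbon to nitrogen in a tertiary amide. I look at what sits on each end. C8 carries O3 and joins C1, a carbon of the pyrazole ring. N7 carries two groups: the methyl carbon C6 and the cyclopropyl group through C4, with C2 as one of its ring carbons. Beside C1 the pyrazole has C5 on one side and a nitrogen bearing a chlorophenyl group on the other. Past C5, a ring carbon holds a phenyl group with a sulfonamide at its far end. Behind both geometries and energies stands OrbMol v2, which is a neural network potential. The drawing leaves me several questions. Which group keeps company with O3 at each end of the motion? What happens to C8-N7 on the way? Does N7 fold at the saddle point? Do the neighbouring bonds join in? What does the climb cost?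

I take the groups first. The side of O3 is held by C6 before the turn and by C4 after the turn. The torsion O3-C8-N7-C6 is about 5° before the turn, 68° at the transition state and about 170° after the turn. The dihedral angle O3-C8-N7-C4 reads -60° at the saddle, against about -175° before the turn and about -5° after the turn. At the transition state C6 and C4 straddle the carbonyl plane and lean toward O3.

Now I check the bonds and the centre at N7. C8-N7 goes from 1.36 Å before the turn to 1.43 Å at the transition state and to 1.35 Å after the turn. Before the turn C8-O3 is 1.22 Å, at the saddle point 1.21 Å, after the turn 1.22 Å. Before the turn the angle sum at N7 is 360°, at the saddle point about 340°, after the turn 360°.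

Then I look at the neighbours. A turn about C8-C1 comes with the motion. The twist about C8-C1 (zero when flat) is about 75° before the turn, about 15° in the transition structure and about 55° after the turn. N7-C4 turns as well on the way. Before the turn the torsion C6-N7-C4-C2 is about -55°, at the transition state -73°, after the turn about -130°. Only one of the two paths over the top was calculated.

I move on to the energies. Gas-phase electronic energy is meant, measured from the starting minimum, where nothing else is named. I write down a barrier of 16.8 kcal/mol in electronic energy. The path was followed from one initial conformer. The end lies 5.4 kcal/mol above the start in electronic energy. I note 11.4 kcal/mol in electronic energy for the reverse step. The potential imitates ωB97M-V with def2-TZVPD. My last entries are the free energies, and I list 17.3 kcal/mol as the free energy of activation at 298 K (low modes treated after Grimme). The free energy of the step at 298 K comes to 6.0 kcal/mol.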